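Notes to self on the fragmentation of `C=N[N+](=C)C(=C)[CH2-]`, starting at the reactant end of the path with every bond still as drawn.

Labelled structure: `C=N[N+:1]([C:5](=[CH2:3])[CH2-:2])=[CH2:7]`. N1 carries the formal positive charge. It has three neighbours: the nitrogen of the imine arm, the methylene carbon C7 through a double bond, and C5. C5 is the middle carbon of a three-carbon unit, drawn with a double bond to the methylene C3 and a single bond to C2, and C2 carries the formal negative charge. So plus and minus sit two bonds apart, with C5 between them.

The whole step is `C=N[N+:1]([C:5](=[CH2:3])[CH2-:2])=[CH2:7]>>C=N[N:1]=[CH2:7].[CH2:3]=[C:5]=[CH2:2]`. Only one bond is cut: N1-C5 breaks. The nitrogen fragment leaves as `C=NN=C`, with both formal charges gone, and the carbon fragment leaves as `[CH2:3]=[C:5]=[CH2:2]`. In the drawings C2-C5 rises to a double bond, so C5 ends with two double bonds, one to each methylene end. Nothing new forms between the fragments.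

Questions to carry along the path. How long is the breaking bond at each stop, and what remains of its bond order? Where does the transition state lie along the bond changes? Do the changes come in one go or in separate phases? How high is the top?

Conventions, so I don't mix things up when rereading: by bond order is meant the Wiberg bond order in the IAO basis. For the energies, barriers are counted from the minimum at the reactant end of the path; unless something else is named they are given in electronic energy, in the gas phase, at B3LYP-D3(BJ)/def2-SVP.

First stop, on the reactant side of the top. The thing to look at here is the link between the charged nitrogen and the central carbon: at 24% of the stretch of the path in which the bonds change the electronic energy at B3LYP-D3(BJ)/def2-SVP in the gas phase is 4.4 kcal/mol above the minimum at the reactant end of the path, with N1-C5 at 1.67 Å (bond order 0.66).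

Next question: where is the top itself? The calculation gives the answer that the transition state lies at 32% of the stretch of the path in which the bonds change. Classified by bond progress, judged by how far the bond changes have come, the transition state is early.

Then the marker for the cut: in the calculation N1-C5 reaches half of its change at 39% of the stretch of the path in which the bonds change.

On the question of phases, the calculation finds that along the path the bonds change in one stage.

Now the height. For the path's own top the calculation gives a barrier in electronic energy above the minimum at the reactant end of the path at B3LYP-D3(BJ)/def2-SVP in the gas phase that comes to 4.9 kcal/mol. A single-point energy on the same geometries gives a barrier in electronic energy above the minimum at the reactant end of the path at ωB97M-V/def2-TZVP//B3LYP-D3(BJ)/def2-SVP in the gas phase that comes to 3.7 kcal/mol.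

Last stop, the product end. What to check is the separation of the two fragments and the leftover bond order between them, plus the energy relative to the start. The calculation finds that at 97% of the stretch of the path in which the bonds change the electronic energy at B3LYP-D3(BJ)/def2-SVP in the gas phase is -11.5 kcal/mol above the minimum at the reactant end of the path, with N1-C5 at 2.42 Å (bond order 0.05).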